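`O=Cc1ccc([C:5]#[N+:2][S-:6])cc1.CO[CH:9]=[CH2:3]`

The aryl ring of `O=Cc1ccc([C:5]#[N+:2][S-:6])cc1` carries an aldehyde group para to the nitrile sulfide unit, in which C5 stands on the ring, N2 on C5 and S6 on N2. The partner is an alkene with a methylene end, C3, and a substituted end, C9: `[CH2:3]=[CH:9]OC` bears a methoxy group on C9, and `C=CC` bears a methyl group there. Drawn for the methoxy member, the reaction runs `O=Cc1ccc([C:5]#[N+:2][S-:6])cc1.CO[CH:9]=[CH2:3]>>CO[C@H:9]1[C:5](c2ccc(C=O)cc2)=[N:2][S:6][CH2:3]1`. Two bonds form, C5-C9 and S6-C3. The one change thus stands directly on an atom that gains a bond.

What should that change do? The forecaster reasoned that the aldehyde group would make C5 a more electrophilic terminus. It reasoned that the alkene would act as the electron donor, and that the barrier should drop as the alkene's filled orbital went up. The forecaster argued that the oxygen lone pair would raise that orbital further than a methyl group could. It reasoned that oxygen should also support positive character on C9 better than methyl. The forecaster expected the methoxy member to have the lower barrier by a clear margin.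

Barriers are counted from the separated molecules; unless something else is named they are given in electronic energy, in the gas phase, at ωB97M-V/def2-TZVP//B3LYP-D3(BJ)/def2-SVP. On the direction of the effect, the blind forecast that the methoxy member would have the lower barrier does not hold: the barrier in electronic energy above the separated molecules at ωB97M-V/def2-TZVP//B3LYP-D3(BJ)/def2-SVP in the gas phase for the methyl member, 10.2 kcal/mol, is lower than that for the methoxy member, 12.5 kcal/mol. As to the size of the gap, the blind forecast of 2.5 kcal/mol for the gap by which the methoxy member would lie below the other, both barriers taken in electronic energy above the separated molecules at ωB97M-V/def2-TZVP//B3LYP-D3(BJ)/def2-SVP in the gas phase, came out 4.8 kcal/mol too large. In the calculation, the barrier in electronic energy above the separated molecules at ωB97M-V/def2-TZVP//B3LYP-D3(BJ)/def2-SVP in the gas phase of the methyl member lies 2.3 kcal/mol below that of the methoxy member.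

The saddle points come next, beginning at the atom that bears the group. How long is C5-C9, the bond at C9 itself? C5-C9 at the transition state of the methyl member, 2.28 Å, is longer than that bond at the transition state of the methoxy member, 2.20 Å. What of S6-C3, at the methylene end? S6-C3 at the transition state of the methyl member, 2.72 Å, is longer than that bond at the transition state of the methoxy member, 2.66 Å.

How far have the bonds come at that point? The bond orders are of Wiberg's kind, in the IAO basis, at B3LYP-D3(BJ)/def2-SVP. On these orders, the two members are about the same in the mean share of their change in bond order that the two forming bonds have made and the synchronicity, all at the transition state. For the place of the saddle point on the path, the transition state is early in both members.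

Where does the step end? The products are the five-membered rings `CO[C@@H]1CSN=C1c1ccc(C=O)cc1` and `C[C@H]1CSN=C1c1ccc(C=O)cc1`. The reaction energy in electronic energy between the separate, relaxed molecules of the two sides at ωB97M-V/def2-TZVP//B3LYP-D3(BJ)/def2-SVP in the gas phase for the methoxy member, -48.8 kcal/mol, is higher than that for the methyl member, -53.2 kcal/mol. A second pair of barriers stands beside the first: the barrier in electronic energy above the separated molecules at B3LYP-D3(BJ)/def2-SVP in the gas phase for the methyl member, 5.9 kcal/mol, is lower than that for the methoxy member, 7.6 kcal/mol.

Does the barrier go along with the C5-C9 distance at the transition state in this pair?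

In this pair the lower barrier in electronic energy above the separated molecules at ωB97M-V/def2-TZVP//B3LYP-D3(BJ)/def2-SVP in the gas phase goes with the longer C5-C9 distance at the transition state.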